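The forecaster thought at once of a five-membered ring coming apart into two pieces. The ring is `C[c:7]1[n:3][o:2][c:1](=O)[nH:8]1`, with a methyl group on C7, a hydrogen on N8 and an exocyclic oxygen on C1. The drawn products are `C[C-:7]=[N+:3]=[O:2]` and `O=[C:1]=[NH:8]`. To get from one side to the other, C1-O2 breaks and N8-C7 breaks, and all five ring atoms take part.

What would one have to know to place the saddle point on this path? The forecaster reasoned that the ring is a stabilised starting point and that the two fragments should lie high in energy. It reasoned that the splitting should therefore cost energy overall, and that the transition state should be late. On the height, the forecaster argued that two ring bonds and the ring's delocalisation would be given up, and that the emerging multiple bonds of the fragments would repay only part of this. The barrier was expected to be large on that account, and the forecaster thought that the methyl group on C7 would take a little off it.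

What of the two bonds taken singly? The forecaster judged C1-O2 to be the weaker of the two, a single bond from a carbonyl carbon to an oxygen that itself sits on nitrogen. It thought that the exocyclic carbonyl group would help that bond to open. The forecaster held that N8-C7 would carry some double-bond character and would stretch to a smaller extent. Unequal lengths were thus expected at the saddle point, with the carbon-oxygen distance the greater one.

How long are these bonds to begin with? The calculation gives N8-C7 measuring 1.37 Å at the reactant end of the path and C1-O2 measuring 1.37 Å. And at the top of the path? There it gives lengths of 2.12 Å for N8-C7 and 2.12 Å for C1-O2 at the transition state. Lengths alone do not say how much bonding is left, and a second measure needs a definition: by bond order is meant the Wiberg bond order in the IAO basis, by charge the IAO charge, at B3LYP-D3(BJ)/def2-SVP. On that measure, the bond order of N8-C7 at the transition state, 0.27, and that of C1-O2, 0.24, are about the same. How far along is the cleavage as a whole? The calculation finds that on average the two breaking bonds stand at 77% of their change in bond order at the transition state. The bonds that stay in the fragments can be asked about too: the saddle point shows a bond order of 2.17 for C7-N3 and a bond order of 1.73 for N8-C1. As for the course of the path, along the path the bonds change in one stage.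

Now the energies, and before them the convention has to be fixed: barriers are counted from the minimum at the reactant end of the path; unless something else is named they are given in electronic energy, in the gas phase, at ωB97M-V/def2-TZVP//B3LYP-D3(BJ)/def2-SVP. How high is the climb? The calculation gives a barrier of 76.1 kcal/mol in electronic energy above the minimum at the reactant end of the path at ωB97M-V/def2-TZVP//B3LYP-D3(BJ)/def2-SVP in the gas phase. Does the figure hang on the functional chosen? In the calculation, the same saddle point gives a barrier in electronic energy above the minimum at the reactant end of the path in the gas phase of 69.3 kcal/mol at B3LYP-D3(BJ)/def2-SVP, 76.2 kcal/mol at M06-2X/def2-TZVP and 76.1 kcal/mol at ωB97M-V/def2-TZVP. Where does the path end? The calculation gives a reaction energy of 52.6 kcal/mol in electronic energy between the minima at the two ends of the path at ωB97M-V/def2-TZVP//B3LYP-D3(BJ)/def2-SVP in the gas phase.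

What became of each guess? On the place of the saddle point along the path: the blind forecast that the transition state would be late holds: this is a late transition state. On the carbon-oxygen distance: the blind forecast of 2.10 Å for C1-O2 at the transition state came out 0.02 Å too short, which counts as a hit. On the nitrogen-carbon distance: the forecast of 1.85 Å for N8-C7 came out 0.27 Å too short. On the height: the blind forecast of 46.0 kcal/mol for the barrier in electronic energy above the minimum at the reactant end of the path at ωB97M-V/def2-TZVP//B3LYP-D3(BJ)/def2-SVP in the gas phase came out 30.1 kcal/mol too low.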